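The ring of atoms in which the bonds change, in `[CH:5]#[N+:4][NH-:3].CC(=O)N(C)[C:9](C)=[CH2:6]>>CC(=O)N(C)[C@@:9]1(C)[NH:3][N:4]=[CH:5][CH2:6]1`, has five members at the saddle point: N3, N4, C5, C6 and C9. As drawn, from left to right, this step is a 1,3-dipolar cycloaddition of a nitrile imine to an alkene. The nitrile imine `[CH:5]#[N+:4][NH-:3]` supplies three of these atoms as an open chain. C5 carries one hydrogen and a triple bond to N4; N4 carries the formal positive charge and a single bond to N3; N3 carries one hydrogen and the formal negative charge. The chain has no further substituent. The alkene `[CH2:6]=[C:9](C)N(C)C(C)=O` supplies the other two atoms, C6 and C9, joined by a double bond. C6 is a methylene end with two hydrogens. C9 carries a methyl group and an amide nitrogen, and that nitrogen in turn carries a methyl group and an acetyl group. The substituents of the alkene therefore stand on C9 alone. Two bonds form in this step. C5-C6 forms between the carbon end of the chain and the methylene end of the alkene, and N3-C9 forms between the nitrogen end of the chain and the substituted alkene carbon. C5-N4 drops to a double bond, and C6-C9 drops to a single bond. The product `CC(=O)N(C)[C@:9]1(C)[CH2:6][CH:5]=[N:4][NH:3]1` is neutral and holds a new five-membered ring with a carbon-nitrogen double bond in it. C9 is now a stereocentre as drawn, bearing its methyl group, the amide nitrogen, N3 and C6, while N3 and C5 each keep their hydrogen. Counted from the separated molecules; in this class two molecules meet at the saddle point; all at B3LYP-D3(BJ)/def2-SVP in the gas phase, the geometries and harmonic frequencies too. Zero-point energy is what a molecule's vibrations keep at absolute zero; a barrier takes in its change from starting point to saddle point. 6.0 kcal/mol in electronic energy, 7.9 kcal/mol with zero-point energy: a correction of +1.9 kcal/mol. In the 176 reactions counted for this class the median correction is +1.4 kcal/mol, four in five from +0.8 kcal/mol to +1.6 kcal/mol. Among these reactions a correction of +1.4 kcal/mol brought the electronic barrier to the one with zero-point energy, within a margin of 0.6 kcal/mol, in at least four cases in five. Here: 6.0 kcal/mol plus 1.4 kcal/mol makes 7.4 kcal/mol, against 7.9 kcal/mol computed: 0.5 kcal/mol apart, inside the margin.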